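Two new bonds have to form in `[CH2:4]=[N+:2]=[N-:8].C[C:3]#[C:5]c1ncco1>>C[C:3]1=[C:5](c2ncco2)[CH2:4][N:2]=[N:8]1`: C4-C5 and N8-C3. None of the bonds drawn on the left is broken outright. C4-N2 drops to a single bond, and C5-C3, a triple bond on the left, is a double bond on the right. Reading the labels, C4 is the methylene carbon of the diazo compound, N2 its central nitrogen and N8 its terminal nitrogen; on the alkyne, C3 carries the methyl group and C5 the oxazole ring. The new bonds join the two ends of the three-atom chain to the two alkyne carbons, so C3, C5, C4, N2 and N8 make up a five-membered ring in the product.

The step drawn here, read from left to right, is a 1,3-dipolar cycloaddition of a diazo compound to an alkyne.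

The saddle point of this step and the minima on both sides were optimised at B3LYP-D3(BJ)/def2-SVP in the gas phase. At the saddle point the reacting atoms form a ring of five atoms. The two other levels discussed here are single points on that set of structures. How high is the barrier at the level of the optimisation? What do the two other levels give for it, and how far apart do the numbers lie?

The level is B3LYP-D3(BJ)/def2-SVP in the gas phase, the energies are given in electronic energy and a barrier is counted from the complex of the two partners, unless something else is named.

The climb to the saddle point comes out as a barrier of 17.6 kcal/mol above the complex of the two partners, in electronic energy at B3LYP-D3(BJ)/def2-SVP in the gas phase. A single point with the second level yields a barrier of 16.5 kcal/mol above the complex of the two partners, in electronic energy at M06-2X/6-31G(d)//B3LYP-D3(BJ)/def2-SVP in the gas phase. The single point with the third level yields a barrier of 19.5 kcal/mol above the complex of the two partners, in electronic energy at ωB97X-D/def2-SVP//B3LYP-D3(BJ)/def2-SVP in the gas phase.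

Now the energy of the whole step, from the complex to the product. The calculation arrives at a reaction energy that comes to -50.7 kcal/mol between the minima at the two ends of the path, in electronic energy at B3LYP-D3(BJ)/def2-SVP in the gas phase. The second level yields a reaction energy that comes to -58.0 kcal/mol between the minima at the two ends of the path, in electronic energy at M06-2X/6-31G(d)//B3LYP-D3(BJ)/def2-SVP in the gas phase. The third level yields a reaction energy that comes to -57.3 kcal/mol between the minima at the two ends of the path, in electronic energy at ωB97X-D/def2-SVP//B3LYP-D3(BJ)/def2-SVP in the gas phase.

How large is the shift in the barrier between the level of the optimisation and the third level? From B3LYP-D3(BJ)/def2-SVP to ωB97X-D/def2-SVP//B3LYP-D3(BJ)/def2-SVP the barrier, counted from the complex of the two partners, rises by 1.9 kcal/mol; both barriers are in electronic energy in the gas phase.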